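A: Take the four-membered ring in the reaction as drawn: `COC(=O)C[C:1]1=[CH:8][N:9](C(=O)OC)[CH2:4]1>>COC(=O)C[C:1](/[CH:8]=[N:9]/C(=O)OC)=[CH2:4]`. The ring atom C1 carries a side chain, a methylene group that ends in a methyl ester. N9 carries a methoxycarbonyl group. C8 bears one hydrogen, and C4 is a ring methylene with two.

B: So where do the two ester groups stand, relative to the reacting atoms?

A: One stands directly on N9, through its carbonyl carbon. The other stands one carbon away from C1.

B: And what kind of step are we looking at?

A: The step drawn here, read from left to right, is a ring opening of N-acyl-2-azetines to N-acyl-1-azadienes.

B: Which bonds have to change?

A: One bond breaks, N9-C4. As drawn, N9-C8 rises to a double bond and C1-C4 rises to a double bond, while C8-C1 drops to a single bond. The product has no ring: C4 ends up as a terminal methylene on C1, and C8 stays joined to N9. Both ester groups stay in place.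

B: Then the open questions. How far has N9-C4 stretched at the saddle point, and have the three other bonds moved with it? Does anything lie on the path between the two ends? Which end of the breaking bond collects charge?

A: Take the stretching bond to begin with. The charges are IAO charges and the bond orders are of Wiberg's kind, in the IAO basis, at B3LYP-D3(BJ)/def2-SVP. The path takes us from N9-C4 at 1.48 Å at the reactant end of the path to N9-C4 at 2.04 Å at the transition state. The saddle point has a bond order of 0.56 for N9-C4, and N9-C4 stands at 46% of its change in bond order.

B: And the three others?

A: The optimised structure there carries a bond order of 1.36 for N9-C8, a bond order of 1.30 for C1-C4 and a bond order of 1.49 for C8-C1.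

B: Where does that place it between reactant and product?

A: The saddle point is central. The path runs in one stage.

B: What about the charge on the two ends of the breaking bond?

A: The nitrogen end goes from N9 with a charge of -0.18 e at the reactant end of the path to N9 with a charge of -0.27 e at the transition state. The carbon end goes from C4 with a charge of -0.12 e at the reactant end of the path to C4 with a charge of -0.11 e at the transition state.

B: How high is the pass?

A: For the energies, the level is ωB97M-V/def2-TZVP//B3LYP-D3(BJ)/def2-SVP in the gas phase, the energies are given in electronic energy and a barrier is counted from the reactant at its lowest located minimum, unless something else is named. The ring opening faces a barrier that comes to 36.7 kcal/mol above the reactant at its lowest located minimum, in electronic energy at ωB97M-V/def2-TZVP//B3LYP-D3(BJ)/def2-SVP in the gas phase.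

B: Where does the step end?

A: The step ends with a reaction energy that comes to -13.2 kcal/mol between the reactant and the product, each at its lowest located minimum, in electronic energy at ωB97M-V/def2-TZVP//B3LYP-D3(BJ)/def2-SVP in the gas phase.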